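I start with what is drawn. The dipole is `[CH2:6]=[N+:3]=[N-:1]`: a methylene carbon C6, then N3, then the terminal N1. The alkyne is `CC[C:7]#[C:9]C(=O)OC`: C7 bears an ethyl group, C9 bears the methyl ester group. The product `CC[C:7]1=[C:9](C(=O)OC)[N:1]=[N:3][CH2:6]1` is a five-membered ring. C6-C7 forms. N1-C9 forms. C7-C9 drops to a double bond. C6-N3 drops to a single bond.

Now the outlook from the structures alone. The forecaster reasoned that the carbon end of the dipole should seek the alkyne carbon remote from the ester. It reasoned that the ester should ease the climb. It thought the ethyl group would work against that, and it expected a less eager partner than a terminal alkyne. For the reaction energy, the forecaster reasoned that trading a triple bond and the dipole's weak bonding for new sigma bonds should release plenty. It thought the saturated ring carbon would withhold some stabilisation from the product.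

I need a convention before any energy: unless something else is named, an energy here is an electronic energy at ωB97M-V/def2-TZVP on geometries from B3LYP-D3(BJ)/def2-SVP in the gas phase, and a barrier is counted from the separated molecules. For the saddle point I get a barrier in electronic energy above the separated molecules at ωB97M-V/def2-TZVP//B3LYP-D3(BJ)/def2-SVP in the gas phase that comes to 13.6 kcal/mol. The blind forecast of 13.0 kcal/mol for the barrier in electronic energy above the separated molecules at ωB97M-V/def2-TZVP//B3LYP-D3(BJ)/def2-SVP in the gas phase came out 0.6 kcal/mol too low, which counts as a hit. On the energy of the whole step: the blind forecast of -48.0 kcal/mol for the reaction energy in electronic energy between the separate, relaxed molecules of the two sides at ωB97M-V/def2-TZVP//B3LYP-D3(BJ)/def2-SVP in the gas phase came out 10.9 kcal/mol too high.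

Next, the kind of energy, one at a time. Zero-point energy: going from electronic energy to electronic energy with zero-point energy at B3LYP-D3(BJ)/def2-SVP in the gas phase raises the barrier, counted from the separated molecules, by 1.5 kcal/mol. Enthalpy: going from electronic energy to enthalpy at B3LYP-D3(BJ)/def2-SVP in the gas phase moves the barrier, counted from the separated molecules, by 0.8 kcal/mol, which counts as about the same. Free energy is the next stop, where going from electronic energy to free energy (harmonic, 1 atm) at B3LYP-D3(BJ)/def2-SVP in the gas phase raises the barrier, counted from the separated molecules, by 14.0 kcal/mol. With the low modes treated differently, going from electronic energy to free energy (low modes after Grimme, 1 atm) at B3LYP-D3(BJ)/def2-SVP in the gas phase raises the barrier, counted from the separated molecules, by 13.8 kcal/mol. The standard state of a free energy for a dissolved species fixes every species at unit molar concentration in place of unit pressure. On that footing the same saddle point has a barrier in free energy (low modes after Grimme, 1 M) above the separated molecules at ωB97M-V/def2-TZVP//B3LYP-D3(BJ)/def2-SVP in the gas phase that comes to 25.5 kcal/mol.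

Then the levels, geometries untouched: with the saddle point and the minima on both sides kept as optimised at B3LYP-D3(BJ)/def2-SVP, the barrier in electronic energy above the separated molecules in the gas phase comes to 10.5 kcal/mol at B3LYP-D3(BJ)/def2-SVP, 12.2 kcal/mol at B3LYP-D3(BJ)/def2-TZVP, 9.7 kcal/mol at PBE0-D3(BJ)/def2-SVP and 13.6 kcal/mol at ωB97M-V/def2-TZVP. Against the geometry's own level, set against B3LYP-D3(BJ)/def2-SVP, B3LYP-D3(BJ)/def2-TZVP//B3LYP-D3(BJ)/def2-SVP raises the barrier, counted from the separated molecules, by 1.7 kcal/mol, both in electronic energy in the gas phase. Changing the functional instead, set against B3LYP-D3(BJ)/def2-SVP, PBE0-D3(BJ)/def2-SVP//B3LYP-D3(BJ)/def2-SVP moves the barrier, counted from the separated molecules, by 0.8 kcal/mol, which counts as about the same, both in electronic energy in the gas phase.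

Media come at the end. For acetonitrile, going from the gas phase to the SMD (solvation model based on density) continuum model of acetonitrile at B3LYP-D3(BJ)/def2-SVP, in electronic energy, lowers the barrier, counted from the separated molecules, by 1.6 kcal/mol. For toluene, going from the gas phase to the SMD (solvation model based on density) continuum model of toluene at B3LYP-D3(BJ)/def2-SVP, in electronic energy, moves the barrier, counted from the separated molecules, by 0.6 kcal/mol, which counts as about the same.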